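Six reacting atoms make the ring at the saddle point, and I put the step down before anything else: `CS(=O)(=O)/[CH:8]=[CH:6]/[CH:4]=[CH2:7].COC(=O)C[CH:2]=[O:1]>>COC(=O)C[C@@H:2]1[C@@H:8](S(C)(=O)=O)[CH:6]=[CH:4][CH2:7][O:1]1`. The ring runs through C8, C6, C4, C7, O1 and C2. This saddle point is exo.

Now I read the drawing. The methylsulfonyl group stands on C8, at one end of the four-carbon chain. The ester arm hangs on C2, the aldehyde carbon. C8-C2 forms. C7-O1 forms. C2-O1 drops to a single bond. C6-C4 rises to a double bond. C8-C6 drops to a single bond. C4-C7 drops to a single bond. The product holds a six-membered ring with one oxygen in it.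

The step drawn here, read from left to right, is a hetero-Diels-Alder reaction of a diene with a heterodienophile.

I fix the structures next. The saddle point and the minima on both sides were optimised at B3LYP-D3(BJ)/def2-SVP. Every other level is a single point on those structures. What does each of those levels do to the barrier? How high is the barrier at each one? And what is the reaction energy at each? What follows is electronic energy at B3LYP-D3(BJ)/def2-SVP in the gas phase, with each barrier counted from the separated molecules, wherever nothing else is named.

I take the levels one at a time and commit to each shift before I move on. I begin with the level that carries the smallest change of name. Going from B3LYP-D3(BJ)/def2-SVP to B3LYP/6-31G(d)//B3LYP-D3(BJ)/def2-SVP, in electronic energy in the gas phase, raises the barrier, counted from the separated molecules, by 13.1 kcal/mol. The next level keeps that basis set and changes the functional. Going from B3LYP-D3(BJ)/def2-SVP to M06-2X/6-31G(d)//B3LYP-D3(BJ)/def2-SVP, in electronic energy in the gas phase, raises the barrier, counted from the separated molecules, by 5.0 kcal/mol. Now I keep that functional and change the basis set. Going from B3LYP-D3(BJ)/def2-SVP to M06-2X/def2-TZVP//B3LYP-D3(BJ)/def2-SVP, in electronic energy in the gas phase, raises the barrier, counted from the separated molecules, by 10.2 kcal/mol. The next level keeps that basis set and changes the functional again. Going from B3LYP-D3(BJ)/def2-SVP to ωB97M-V/def2-TZVP//B3LYP-D3(BJ)/def2-SVP, in electronic energy in the gas phase, raises the barrier, counted from the separated molecules, by 10.0 kcal/mol. The last level returns to the basis set of the geometry, with one more functional. Going from B3LYP-D3(BJ)/def2-SVP to ωB97X-D/def2-SVP//B3LYP-D3(BJ)/def2-SVP, in electronic energy in the gas phase, raises the barrier, counted from the separated molecules, by 4.9 kcal/mol.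

I have the shifts. Now I want the barriers themselves, in that order of levels, with the geometry's own level in front. Keeping the structures of the saddle point and of the minima on both sides as B3LYP-D3(BJ)/def2-SVP gave them, the barrier in electronic energy above the separated molecules in the gas phase is 10.2 kcal/mol at B3LYP-D3(BJ)/def2-SVP, 23.3 kcal/mol at B3LYP/6-31G(d), 15.2 kcal/mol at M06-2X/6-31G(d), 20.4 kcal/mol at M06-2X/def2-TZVP, 20.2 kcal/mol at ωB97M-V/def2-TZVP and 15.1 kcal/mol at ωB97X-D/def2-SVP.

Now the reaction energies, in the same order. I open with a reaction energy of -34.8 kcal/mol in electronic energy between the separate, relaxed molecules of the two sides at B3LYP-D3(BJ)/def2-SVP in the gas phase. Next comes a reaction energy of -21.7 kcal/mol in electronic energy between the separate, relaxed molecules of the two sides at B3LYP/6-31G(d)//B3LYP-D3(BJ)/def2-SVP in the gas phase. I write down a reaction energy of -38.8 kcal/mol in electronic energy between the separate, relaxed molecules of the two sides at M06-2X/6-31G(d)//B3LYP-D3(BJ)/def2-SVP in the gas phase. Then I note a reaction energy of -31.9 kcal/mol in electronic energy between the separate, relaxed molecules of the two sides at M06-2X/def2-TZVP//B3LYP-D3(BJ)/def2-SVP in the gas phase. The calculation also has a reaction energy of -31.5 kcal/mol in electronic energy between the separate, relaxed molecules of the two sides at ωB97M-V/def2-TZVP//B3LYP-D3(BJ)/def2-SVP in the gas phase. I close with a reaction energy of -39.4 kcal/mol in electronic energy between the separate, relaxed molecules of the two sides at ωB97X-D/def2-SVP//B3LYP-D3(BJ)/def2-SVP in the gas phase.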